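Which bonds are new on the product side of `C/[CH:8]=[CH:7]/[CH:1]=[CH:6]\[C:2](C)=[C:3]=O>>C[C@H:8]1[CH:7]=[CH:1][CH:6]=[C:2](C)[C:3]1=O`, and which are gone? The step drawn here, read from left to right, is a six-electron ring closure of a dienylketene to a cyclohexa-2,4-dienone. A methyl group and a hydrogen sit on C8, the terminal alkene carbon of the chain. At the other end of the chain, C3 is the ketene carbon, with oxygen on it, and C2 next to it bears the second methyl group. The reactant is one open-chain molecule whose carbon-carbon double bonds are C7-C8, C6-C1 and C3-C2. The product is one six-membered ring ketone. The new sigma bond is C3-C8, which closes the ring. No sigma bond breaks. C3-C2, C6-C1 and C7-C8 each drop to a single bond. C2-C6 and C1-C7 each rise to a double bond. In the product, C8 is a stereocentre, drawn with one configuration, and C3 is the ring ketone carbon. In this class one molecule becomes another; each reaction energy is the difference between the reactant and the product, each at its lowest located minimum: what the product side has, less what the reactant side has; a single level serves throughout, B3LYP-D3(BJ)/def2-SVP in the gas phase, for geometries and harmonic frequencies too; free energies are for ideal gases at 298.15 K, each species at 1 atm. The electronic reaction energy of this step, -28.4 kcal/mol, becomes -24.4 kcal/mol in free energy: the correction amounts to +4.0 kcal/mol. This correction is made of +1.0 kcal/mol in zero-point energy and thermal enthalpy and +3.0 kcal/mol in the entropy term. Class aside, over 14,077 computed steps in which one molecule becomes another, none larger than 26 non-hydrogen atoms, the corrections have their median at 0.0 kcal/mol; -1.7 kcal/mol to +2.8 kcal/mol holds four in five; without a class to go by, the estimate is the electronic reaction energy itself, give or take 2.8 kcal/mol. In this one class 127 steps are counted: median correction +3.4 kcal/mol, four fifths of them between +2.6 kcal/mol and +4.3 kcal/mol; this step's own correction lies inside that range. Knowing the class sharpens the estimate: add 3.4 kcal/mol to the electronic reaction energy of a further step to reach the one in free energy, margin 0.9 kcal/mol (how far that range reaches from its median); what the margin covers is the correction's spread, not the error of a reaction energy. On this step the coarser rule adds nothing: -28.4 kcal/mol against -24.4 kcal/mol computed, 4.0 kcal/mol apart, outside the coarser rule's margin of 2.8 kcal/mol. By the class's median, -28.4 kcal/mol plus 3.4 kcal/mol, the estimate for this step is -25.0 kcal/mol: a gap of 0.6 kcal/mol to the computed -24.4 kcal/mol, inside the class's margin of 0.9 kcal/mol; the nearer estimate is the class's.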